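Which groups sit on the reacting atoms of `C=C/[CH:1]=[N+:9](/C)[CH2-:8].N#CC[CH:5]=[CH2:4]>>C=C[C@@H:1]1[N:9](C)[CH2:8][CH2:4][C@@H:5]1CC#N`? The azomethine ylide offers the three-atom unit C1, N9, C8. C1 is a methine carbon and carries a vinyl group, N9 carries a methyl group, and C8 is an unsubstituted methylene end. The alkene offers C5 and C4. C5 carries a cyanomethyl group, and C4 is an unsubstituted methylene end. The cyano group stands one carbon away from C5, with a methylene group between them.

Where do the formal charges stand? The ylide `C=C/[CH:1]=[N+:9](\[CH2-:8])C` is drawn with a positive charge on N9 and a negative charge on C8. The alkene `[CH2:4]=[CH:5]CC#N` bears no formal charge, and its carbon-carbon double bond is C5-C4. The vinyl group on C1 holds a further carbon-carbon double bond, which is still drawn as a double bond in the product, and the cyano group is also drawn unchanged there.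

Which atoms end up joined? The labels of `C=C[C@H:1]1[C@@H:5](CC#N)[CH2:4][CH2:8][N:9]1C` settle this. C1-C5 forms between the two substituted carbons, and C8-C4 forms between the two methylene ends. The product holds a five-membered ring of four carbons and one nitrogen. Going round that ring, the atoms run N9, C1, C5, C4, C8. The ring nitrogen bears no formal charge and keeps its methyl group, and C1 and C5 are drawn as stereocentres.

Is anything lost on the way? The product holds every atom of both molecules, and each labelled carbon keeps its hydrogens.

The transition state of this step has the exo shape. How high is the barrier at that saddle point?

Each number in a solvent rests on single points at the gas-phase geometries, in electronic energy at B3LYP-D3(BJ)/def2-SVP, and is set against the gas phase; the barrier is counted from the complex of the two partners; up to 0.5 kcal/mol counts as about the same. The calculation gives this step a barrier of 3.6 kcal/mol in the gas phase. With the conductor-like model, acetonitrile raises the barrier by 0.3 kcal/mol; toluene raises it by 0.2 kcal/mol: both count as about the same as in the gas phase. With SMD, acetonitrile raises the barrier by 0.5 kcal/mol; toluene raises it by 0.2 kcal/mol: both count as about the same as in the gas phase. The conductor-like model and SMD lie within 0.5 kcal/mol of each other in the barrier, for each solvent.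

Which atoms take part in the bond changes of this step? Charges are IAO charges. The labelled atoms are C1, N9 and C8 of the ylide and C4 and C5 of the alkene: C1-C5 forms, C8-C4 forms, and C5-C4 and C1-N9 each drop to a single bond. The labelled atoms bear 0.14 e less charge, whatever its sign, at the transition state than at the reactant end of the path. Take 100 steps computed alike whose labelled atoms bear over 0.10 e less charge, signs aside, at the transition state: acetonitrile in the conductor-like model lowers the barrier in 31 of them, leaves it about the same in 36 and raises it in 33; this step is among the 36 with about the same barrier; in SMD acetonitrile leaves this step's barrier about the same.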